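`CC[C:7](=[O:4])[O:3][CH2:2][NH2:8]`

Six atoms carry every change in this step: H8, N8, C2, O3, C7 and O4, and at the saddle point they form a ring of six atoms. The starting molecule is `CC[C:7](=[O:4])[O:3][CH2:2][NH2:8]`. In it the amino nitrogen N8 holds H8 and is bonded to the methylene carbon C2. That carbon is bonded to the ester oxygen O3, which leads on to the carbonyl carbon C7 and its oxygen O4. The products are `[NH:8]=[CH2:2]` and `CC[C:7]([OH:4])=[O:3]`. Reading one side against the other gives the bookkeeping. O4-H8 forms. N8-H8 breaks. C2-O3 breaks. C2-N8 rises to a double bond, C7-O3 rises to a double bond, and C7-O4 drops to a single bond. The drawings say that much and then stop.

What has to be known next? How high is the saddle point above the starting minimum, and where does the product pair lie? And what does a barrier mean until its convention is named? Here it is: barriers are counted from the minimum at the reactant end of the path; unless something else is named they are given in electronic energy, in the gas phase, at B3LYP-D3(BJ)/def2-SVP.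

The geometries of the saddle point and of the minima on both sides come from that level, and there the step has a barrier in electronic energy above the minimum at the reactant end of the path at B3LYP-D3(BJ)/def2-SVP in the gas phase that comes to 25.3 kcal/mol. For the other end of the path the same treatment yields a reaction energy in electronic energy between the minima at the two ends of the path at B3LYP-D3(BJ)/def2-SVP in the gas phase that comes to 7.8 kcal/mol.

How much of this belongs to the step, and how much to the level chosen? Only single points on the same structures can tell. The next level in line assigns the step a barrier in electronic energy above the minimum at the reactant end of the path at M06-2X/def2-TZVP//B3LYP-D3(BJ)/def2-SVP in the gas phase that comes to 31.3 kcal/mol. Set against the starting value, in electronic energy in the gas phase, the change from B3LYP-D3(BJ)/def2-SVP to M06-2X/def2-TZVP//B3LYP-D3(BJ)/def2-SVP raises the barrier, counted from the minimum at the reactant end of the path, by 6.0 kcal/mol. Its answer for the two ends of the path is a reaction energy in electronic energy between the minima at the two ends of the path at M06-2X/def2-TZVP//B3LYP-D3(BJ)/def2-SVP in the gas phase that comes to 11.5 kcal/mol.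

What does a third level say of the same saddle point? The result is a barrier in electronic energy above the minimum at the reactant end of the path at ωB97M-V/def2-TZVP//B3LYP-D3(BJ)/def2-SVP in the gas phase that comes to 29.8 kcal/mol. The product side then has a reaction energy in electronic energy between the minima at the two ends of the path at ωB97M-V/def2-TZVP//B3LYP-D3(BJ)/def2-SVP in the gas phase that comes to 10.3 kcal/mol. As for the distance from the geometry's own level, in electronic energy in the gas phase, the change from B3LYP-D3(BJ)/def2-SVP to ωB97M-V/def2-TZVP//B3LYP-D3(BJ)/def2-SVP raises the barrier, counted from the minimum at the reactant end of the path, by 4.5 kcal/mol.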